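Start with what the drawing itself settles: `O=[C:1]1[CH2:2][C:6](c2ccccc2Cl)=[C:3](C(F)(F)F)[CH2:8][O:4]1>>O=[C:1]=[O:4].FC(F)(F)[C:3]([C:6](c1ccccc1Cl)=[CH2:2])=[CH2:8]`. The six-membered ring has a carbonyl carbon, C1, bonded to the ring oxygen O4 and to the methylene carbon C2. C2 is bonded to C6, which carries the chlorophenyl group. C6 is double-bonded to C3, which carries the trifluoromethyl group, and C3 is bonded to the methylene carbon C8, which closes the ring at O4. The two substituted carbons stand next to the methylene carbons: C6 beside C2, C3 beside C8. What has to change can be read off as well. C2-C1 breaks and C8-O4 breaks. C2-C6 rises to a double bond, C3-C8 rises to a double bond, O4-C1 rises to a double bond, and C6-C3 drops to a single bond.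

The step drawn here, read from left to right, is a retro-hetero-Diels-Alder loss of carbon dioxide from a 3,6-dihydro-2-pyranone to a diene.

A sceptic wants to know the level behind any barrier. The saddle point and the minima on both sides were optimised at B3LYP-D3(BJ)/def2-SVP, in gas phase, and every other level is a single point on those structures. How high is the barrier there? What does each other level give for the same saddle point? How far does each of those numbers stand from the first?

Barriers are counted from the reactant at its lowest located minimum; unless something else is named they are given in electronic energy, in the gas phase, at B3LYP-D3(BJ)/def2-SVP. The starting figure for this step is a barrier of 40.6 kcal/mol in electronic energy above the reactant at its lowest located minimum at B3LYP-D3(BJ)/def2-SVP in the gas phase. The first single point on those structures brings a barrier of 40.9 kcal/mol in electronic energy above the reactant at its lowest located minimum at B3LYP/6-31G(d)//B3LYP-D3(BJ)/def2-SVP in the gas phase. Next in the series comes a barrier of 42.2 kcal/mol in electronic energy above the reactant at its lowest located minimum at B3LYP/def2-SVP//B3LYP-D3(BJ)/def2-SVP in the gas phase. A third single point, with a new name on both sides of the slash, yields a barrier of 46.0 kcal/mol in electronic energy above the reactant at its lowest located minimum at ωB97M-V/def2-TZVP//B3LYP-D3(BJ)/def2-SVP in the gas phase. The fourth brings a barrier of 44.7 kcal/mol in electronic energy above the reactant at its lowest located minimum at ωB97X-D/6-311+G(d,p)//B3LYP-D3(BJ)/def2-SVP in the gas phase.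

What separates the ring from carbon dioxide and its partner once all of them have relaxed? The geometry's own level assigns a 3.5 kcal/mol reaction energy in electronic energy between the separate, relaxed molecules of the two sides at B3LYP-D3(BJ)/def2-SVP in the gas phase. The single points in the same order begin with a 0.0 kcal/mol reaction energy in electronic energy between the separate, relaxed molecules of the two sides at B3LYP/6-31G(d)//B3LYP-D3(BJ)/def2-SVP in the gas phase and a -0.6 kcal/mol reaction energy in electronic energy between the separate, relaxed molecules of the two sides at B3LYP/def2-SVP//B3LYP-D3(BJ)/def2-SVP in the gas phase. The remaining two are a 1.8 kcal/mol reaction energy in electronic energy between the separate, relaxed molecules of the two sides at ωB97M-V/def2-TZVP//B3LYP-D3(BJ)/def2-SVP in the gas phase and a 1.0 kcal/mol reaction energy in electronic energy between the separate, relaxed molecules of the two sides at ωB97X-D/6-311+G(d,p)//B3LYP-D3(BJ)/def2-SVP in the gas phase.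

Now the barriers again, each held against the starting figure, and first the level with the smallest basis-set name in the series. Going from B3LYP-D3(BJ)/def2-SVP to B3LYP/6-31G(d)//B3LYP-D3(BJ)/def2-SVP, in electronic energy in the gas phase, moves the barrier, counted from the reactant at its lowest located minimum, by 0.4 kcal/mol, which counts as about the same (this shift includes the effect of dropping the dispersion correction). What part does the dispersion term play in the starting figure? At B3LYP-D3(BJ)/def2-SVP, in electronic energy, the D3(BJ) dispersion term lowers the barrier, counted from the reactant at its lowest located minimum, by 1.6 kcal/mol. That leaves the third and fourth single points. Going from B3LYP-D3(BJ)/def2-SVP to ωB97M-V/def2-TZVP//B3LYP-D3(BJ)/def2-SVP, in electronic energy in the gas phase, raises the barrier, counted from the reactant at its lowest located minimum, by 5.4 kcal/mol. Going from B3LYP-D3(BJ)/def2-SVP to ωB97X-D/6-311+G(d,p)//B3LYP-D3(BJ)/def2-SVP, in electronic energy in the gas phase, raises the barrier, counted from the reactant at its lowest located minimum, by 4.1 kcal/mol.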